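Let us begin with what the forecaster could see, and what not. It had the two drawn molecules, the ring they close to, the list of bonds that change, the method and the medium. It had no energy, no length and no bond order from the calculation. On the board we write the reaction as `Br/[CH:2]=[CH:6]/[CH:4]=[CH2:3].CC(C)[CH:7]=[O:8]>>CC(C)[C@@H:7]1[CH2:3][CH:4]=[CH:6][C@H:2](Br)[O:8]1`. To fix the names, partner A is `[CH2:3]=[CH:4]/[CH:6]=[CH:2]/Br`, which bears C2, C3, C4 and C6, and partner B is `CC(C)[CH:7]=[O:8]`, which bears C7 and O8. Read off the drawing, two new bonds appear: C3-C7 forms and C2-O8 forms. C4-C6 rises to a double bond, while C3-C4 drops to a single bond, C6-C2 drops to a single bond and C7-O8 drops to a single bond. The bromine stands on C2 and the isopropyl group on C7. The product is a six-membered ring with one oxygen in it.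

Now the forecaster's line of thought. The forecaster judged the two molecules to be poorly matched electronically. It reasoned that the aldehyde is only weakly activated, and that the isopropyl group on C7 releases electrons. The forecaster thought that bromine on C2 pulls electron density out of the four-carbon unit and makes it less nucleophilic toward C7. With no catalyst and no polar surroundings, and with the entropy price of joining two molecules, it expected a barrier above that of an all-carbon cycloaddition. For the geometry, the forecaster argued that overlap should be best between the unsubstituted end C3 and C7, so that C3-C7 would be the tighter contact. The oxygen was expected to stay more distant from the bromine-bearing C2. The forecaster pictured intermediate forming distances, and it concluded that the transition state would be central.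

We turn to the optimised saddle point, where the reacting atoms form a ring of six atoms in the endo arrangement. It carries a single imaginary frequency of 584i cm-1. The carbon-carbon contact comes out with C3-C7 measuring 1.99 Å at the transition state. The forecast of 2.10 Å for C3-C7 is 0.11 Å longer than the calculated value and counts as a hit. For the contact to oxygen, the structure has C2-O8 measuring 2.06 Å. On this distance, the forecast of 2.25 Å for C2-O8 is 0.19 Å longer than the calculated value.

How far have the two bonds come? A word on definitions: by bond order is meant the Wiberg bond order in the IAO basis, by charge the IAO charge, at B3LYP-D3(BJ)/def2-SVP. In these terms C3-C7 has made 50% of its change in bond order at the transition state, and C2-O8 has made 30% of its change in bond order. Across the pair, the two forming bonds have made 40% of their change in bond order on average. As for where the saddle point lies along the path, the blind forecast that the transition state would be central holds: the transition state is central.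

What remains is the height. Our convention: unless something else is named, an energy here is a free energy (low modes after Grimme, 1 M) at B3LYP-D3(BJ)/def2-TZVP on geometries from B3LYP-D3(BJ)/def2-SVP in the gas phase, and a barrier is counted from the separated molecules. The calculation gives a 39.0 kcal/mol barrier in free energy (low modes after Grimme, 1 M) above the separated molecules at B3LYP-D3(BJ)/def2-TZVP//B3LYP-D3(BJ)/def2-SVP in the gas phase. Set against that number, the blind forecast of 34.0 kcal/mol for the barrier in free energy (low modes after Grimme, 1 M) above the separated molecules at B3LYP-D3(BJ)/def2-TZVP//B3LYP-D3(BJ)/def2-SVP in the gas phase lies 5.0 kcal/mol under the calculated value.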